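`O=[C:1]=[CH:5]Br.Clc1ccccc1[CH:3]=[O:4]>>O=[C:1]1[C@H:5](Br)[C@H:3](c2ccccc2Cl)[O:4]1`

`O=[C:1]=[CH:5]Br.FC(F)[CH:3]=[O:4]>>O=[C:1]1[C@H:5](Br)[C@H:3](C(F)F)[O:4]1`

Read from left to right, both reactions drawn here are of one class: each is a [2+2] cycloaddition of a ketene with a carbonyl compound to a beta-lactone.

One thing differs between these two drawings: the group on C3, a 2-chlorophenyl ring in the 2-chlorophenyl member and a difluoromethyl group in the difluoromethyl member. Everything else in the reacting part is shared. In both members one partner is bromoketene, with C1 as the central ketene carbon, double-bonded to its oxygen and to C5, and C5 carrying the bromine and a hydrogen. The other partner is an aldehyde, with C3 as the carbonyl carbon, O4 as the carbonyl oxygen and a hydrogen on C3. In both reactions two bonds form, C5-C3 and C1-O4, and no bond breaks outright. C5-C1 drops to a single bond, and C3-O4 drops to a single bond. The changed group sits directly on C3, an atom that gains a bond. In the 2-chlorophenyl member, the chlorine stands on the ring carbon next to the one attached to C3; in the difluoromethyl member, both fluorines stand on the carbon attached to C3. Each product is a beta-lactone, a four-membered ring of three carbons and one oxygen. In it, C1 keeps its outer oxygen, C5 holds the bromine, and C3 holds the changed group.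

The geometries come from B3LYP-D3(BJ)/def2-SVP for both levels; the zero of both barriers is the separated molecules; a gap is called only where it is larger than 1.0 kcal/mol; every barrier below is an electronic energy in the gas phase.

The 2-chlorophenyl member comes to a barrier of 12.9 kcal/mol at B3LYP-D3(BJ)/def2-SVP, the difluoromethyl member to one of 14.5 kcal/mol; the gap is 1.6 kcal/mol, and the lower barrier is the 2-chlorophenyl member's.

At B3LYP-D3(BJ)/def2-TZVP the barrier is 15.4 kcal/mol for the 2-chlorophenyl member and 17.0 kcal/mol for the difluoromethyl member; between the two lies a gap of 1.6 kcal/mol, the 2-chlorophenyl member being the lower.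

The change from B3LYP-D3(BJ)/def2-SVP to B3LYP-D3(BJ)/def2-TZVP moves the 2-chlorophenyl member's barrier by +2.5 kcal/mol and the difluoromethyl member's by +2.5 kcal/mol: taken as the difluoromethyl member's barrier less the 2-chlorophenyl member's, the gap is +1.6 kcal/mol before the change and after, no move to the tenth.

Over 461 counted pairs, made of 357 reactions of this class, a barrier's move has a median size of 2.8 kcal/mol, a gap's move one of 0.4 kcal/mol, and eight of ten gaps move by no more than 0.8 kcal/mol; where the gap is called at B3LYP-D3(BJ)/def2-SVP, in 338 pairs, the order holds at B3LYP-D3(BJ)/def2-TZVP in 323, turns in none and is too close to call in 15; the count holds this pair too.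

Where a further pair of the class comes in, take the gap at B3LYP-D3(BJ)/def2-SVP as the estimate of the gap at B3LYP-D3(BJ)/def2-TZVP, usually to within 0.8 kcal/mol; a single barrier is another matter: its median move, 2.8 kcal/mol, is at least twice the gap's, 0.4 kcal/mol; what is counted is how the change of level carries through a pair, not the error of either level.

Here the gap moves by 0.0 kcal/mol and so lies within the 0.8 kcal/mol that eight of ten keep; the order of the two holds, with the 2-chlorophenyl member the lower at B3LYP-D3(BJ)/def2-SVP as at B3LYP-D3(BJ)/def2-TZVP.

How often such an estimate holds was counted on some computed cases of the class; for further cases it may hold less often.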